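`C/[CH:4]=[CH:7]\[C:2](=[O:5])[NH:3]O`

Two bonds carry this rearrangement: N3-C4 forms and N3-C2 breaks. In the reactant `C/[CH:4]=[CH:7]\[C:2](=[O:5])[NH:3]O` the nitrogen N3, which bears a hydroxyl group and one hydrogen, is attached to the carbonyl carbon C2. C2 is double-bonded to O5 and single-bonded to the alkene carbon C7, and C7 is double-bonded to C4, the carbon that carries the methyl group. In the product `C[CH:4]([CH:7]=[C:2]=[O:5])[NH:3]O` the nitrogen has left the carbonyl carbon and stands on C4, with its hydroxyl group and its hydrogen still in place. The drawn structures show what goes along with this shift. C7-C4 drops to a single bond, and C2-C7 rises to a double bond. The carbonyl carbon then holds two double bonds in a row, one to C7 and one to O5, which is the pattern of a ketene. The atoms N3, C2, C7 and C4 are linked in a chain in the reactant, so the new bond closes a ring of four atoms at the transition state.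

Several things remain open once the structures have been read. Do the two bonds at nitrogen change at once, or one after the other? Where along the path does the transition state lie? How high is the barrier for passing through a ring of four atoms?

Answering these questions needs conventions. For the energies, the level is B3LYP-D3(BJ)/def2-SVP in the gas phase and the energies are given in electronic energy, unless something else is named; a barrier is counted from the minimum at the reactant end of the path. For the state of each bond, the bond orders are of Wiberg's kind, in the IAO basis.

The path is followed from the reactant end, and the place to look is the nitrogen with its two carbon partners, C2 and C4. The calculation gives the following starting position: 1% into the stretch of the path in which the bonds change, the electronic energy at B3LYP-D3(BJ)/def2-SVP in the gas phase stands at 23.7 kcal/mol above the minimum at the reactant end of the path; N3-C4 is 2.45 Å long (bond order 0.06), N3-C2 is 1.41 Å long (1.09).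

The next thing to look at is the top of the energy profile and its place within this stretch. According to the calculation, the transition state comes at 32% of the stretch of the path in which the bonds change. The lengths and bond orders of the two bonds at nitrogen describe the four-membered ring there: 32% into the stretch of the path in which the bonds change, the electronic energy at B3LYP-D3(BJ)/def2-SVP in the gas phase stands at 51.0 kcal/mol above the minimum at the reactant end of the path; N3-C4 is 1.94 Å long (bond order 0.52), N3-C2 is 1.52 Å long (0.86). Counted as a barrier, the calculation gives a 51.0 kcal/mol barrier in electronic energy above the minimum at the reactant end of the path at B3LYP-D3(BJ)/def2-SVP in the gas phase. A single-point energy on the same geometry gives a 51.1 kcal/mol barrier in electronic energy above the minimum at the reactant end of the path at ωB97M-V/def2-TZVP//B3LYP-D3(BJ)/def2-SVP in the gas phase.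

Beyond the top, attention goes to the link between the nitrogen and the carbonyl carbon, and to what remains of it on the way to the ketene. The calculation places a further point on the product side: 75% into the stretch of the path in which the bonds change, the electronic energy at B3LYP-D3(BJ)/def2-SVP in the gas phase stands at 32.9 kcal/mol above the minimum at the reactant end of the path; N3-C4 is 1.51 Å long (bond order 0.91), N3-C2 is 1.84 Å long (0.43).

The question of the form of the profile can now be taken up, and the calculation shows that the path runs in two stages through a single transition state, with no minimum between them. What remains is the sequence of the two events at nitrogen, and the calculation settles it: along the path N3-C2 lags behind N3-C4.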